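I start at the reactant end with `[BH3-:1][NH3+:5]` and `CC(C)C[C:6](C(F)F)=[O:2]`: what kind of step takes them to `[BH2:1][NH2:5]` and `CC(C)C[C@@H:6](C(F)F)[OH:2]`?

The step drawn here, read from left to right, is a transfer of two hydrogens from an amine borane to a carbonyl group.

Let us stay at the reactant end for a while and read the left side of the arrow slowly, atom by atom. Keep the labels in view, as you will need each of them. In the amine borane, B1 is bonded to N5. B1 carries three hydrogens, H1 among them, and a formal negative charge. N5 carries three hydrogens, H5 among them, and a formal positive charge. In the other molecule, C6 is joined to O2 by a double bond, and it also bears a difluoromethyl group and an isobutyl group.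

Now read the right side of the arrow. The former H1 stands on C6, and the former H5 stands on O2. B1 and N5 are still bonded, and each of them carries two hydrogens. Nothing in the isobutyl group or the difluoromethyl group is drawn differently. Comparing the two sides, B1-H1 and H5-N5 break, H1-C6 and H5-O2 form, and C6-O2 drops to a single bond.

To follow the path, you need two conventions. Unless something else is named, an energy here is an electronic energy at B3LYP-D3(BJ)/def2-SVP in the gas phase, and a barrier is counted from the complex of the two partners. Charges are IAO charges and bond orders are Wiberg bond orders in the IAO basis.

Take the atoms H5 and H1 now: at 25% of the stretch of the path in which the bonds change the electronic energy at B3LYP-D3(BJ)/def2-SVP in the gas phase is 4.8 kcal/mol above the complex of the two partners, with H5-O2 at 1.61 Å (bond order 0.13), H1-C6 at 1.71 Å (0.17), H5-N5 at 1.05 Å (0.76), B1-H1 at 1.26 Å (0.76).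

Where does the transition state lie on that stretch? The transition state comes at 42% of the stretch of the path in which the bonds change. Its height is a barrier of 6.7 kcal/mol in electronic energy above the complex of the two partners at B3LYP-D3(BJ)/def2-SVP in the gas phase. Beside it stands a barrier of 10.5 kcal/mol in electronic energy above the complex of the two partners at ωB97M-V/def2-TZVP//B3LYP-D3(BJ)/def2-SVP in the gas phase.

How far have the four bonds come at that saddle point? The four forming and breaking bonds have made 36% of their change in bond order at the transition state, on average: by that measure (under 40% early, over 60% late) it is early; where it lies on the way, in per cent of the stretch, is another measure.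

How do B1-H1 and H5-N5 compare at the transition state? B1-H1 is further along than H5-N5 at the transition state.

And how do B1-H1 and H1-C6 compare there? At the transition state, B1-H1 and H1-C6 are about equally far along.

Do H5-O2 and H5-N5 change together or one after the other? Along the path H5-O2 and H5-N5 change together. In numbers, H5-O2 reaches half of its change at 49% of the stretch of the path in which the bonds change, and H5-N5 reaches half of its change at 49% of that stretch.

The path runs in one stage.

Turn to H5 and H1 once more, on the other side of the transition state: at 97% of the stretch of the path in which the bonds change the electronic energy at B3LYP-D3(BJ)/def2-SVP in the gas phase is 13.4 kcal/mol below the complex of the two partners, with H5-O2 at 0.98 Å (bond order 0.79), H1-C6 at 1.11 Å (0.85), H5-N5 at 1.93 Å (0.08), B1-H1 at 1.83 Å (0.08).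

The point at 97% of that stretch is not the path's end: its energy stands 7.8 kcal/mol above the minimum at the product end of the path. The calculation gives a reaction energy in electronic energy between the minima at the two ends of the path at B3LYP-D3(BJ)/def2-SVP in the gas phase that comes to -21.2 kcal/mol.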